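Two bonds have to be made in `C[CH:1]=[N+:3]=[N-:9].CC(=O)OC[C:7]1=[CH:5]CCC1>>CC(=O)OC[C@@:7]12CCC[C@@H:5]1[C@@H:1](C)[N:3]=[N:9]2`: C1-C5 and N9-C7. No drawn bond is lost outright: C1-N3 drops to a single bond, C5-C7 drops to a single bond, and N3-N9 is drawn double on both sides of the arrow. The step drawn here, read from left to right, is a 1,3-dipolar cycloaddition of a diazo compound to an alkene. On the left, C1 carries a methyl group and a hydrogen and is double-bonded to N3. N3 bears the formal positive charge and N9, at the end of the chain, the formal negative charge. In the alkene, C5 and C7 are neighbours in a five-membered carbocycle. C5 carries a hydrogen; C7 carries a methylene group that bears the acetate ester, and no bond of that ester changes. C1, N3 and N9 make a chain of three atoms, C5 and C7 a pair, so the two new bonds close a ring of five atoms. That ring shares C5-C7 with the carbocycle, which makes the drawn product bicyclic, with C1, C5 and C7 as its three stereocentres. On the right, C1 keeps its methyl group and its hydrogen and gains C5 as a neighbour, while N9 gains C7. Both nitrogens are neutral as drawn on the right.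

Where does the transition state lie? 34% of the stretch of the path in which the bonds change lies before the transition state. Unless the sentence names something else, read every energy as electronic energy at B3LYP-D3(BJ)/def2-SVP in the gas phase and every barrier as measured from the complex of the two partners. Bond orders are Wiberg bond orders in the IAO basis. At that saddle point the atoms to look at are C1 and C5, N9 and C7: 34% into the stretch of the path in which the bonds change, the electronic energy at B3LYP-D3(BJ)/def2-SVP in the gas phase stands at 13.3 kcal/mol above the complex of the two partners; C1-C5 is 2.24 Å long (bond order 0.33), N9-C7 is 2.37 Å long (0.24). How high is the barrier? The calculation finds a barrier that comes to 13.3 kcal/mol in electronic energy above the complex of the two partners at B3LYP-D3(BJ)/def2-SVP in the gas phase. Beside it stands a barrier that comes to 16.0 kcal/mol in electronic energy above the complex of the two partners at ωB97M-V/def2-TZVP//B3LYP-D3(BJ)/def2-SVP in the gas phase. How far have the two forming bonds come at the transition state? At the transition state the two forming bonds stand, on average, at 30% of their change in bond order; under 40% counts as early and over 60% as late, so it is early; the per cent of the stretch measures something else, the place on the way. Along the path the bonds change in one stage.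

Next on the path, the same four atoms, C1, C5, N9 and C7, are the ones to look at: 74% into the stretch of the path in which the bonds change, the electronic energy at B3LYP-D3(BJ)/def2-SVP in the gas phase stands at 9.6 kcal/mol below the complex of the two partners; C1-C5 is 1.72 Å long (bond order 0.88), N9-C7 is 1.99 Å long (0.67). From the point at 74% of that stretch the energy has 23.9 kcal/mol yet to fall to the minimum at the product end of the path. The step has a reaction energy that comes to -33.5 kcal/mol in electronic energy between the minima at the two ends of the path at B3LYP-D3(BJ)/def2-SVP in the gas phase. On the same geometries the more reliable ωB97M-V/def2-TZVP gives this step a reaction energy of -40.6 kcal/mol.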